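The dipole `[CH2:4]=[N+:6]([O-:8])c1ccccc1` and the alkene `[CH2:3]=[CH:5]OC` are the common starting point of four rival paths. In the dipole, C4 is the methylene end, N6 bears the phenyl group and O8 is the oxygen end; in the alkene, C5 bears the methoxy group and C3 is the methylene end. Two bonds form on every path, closing a ring of five atoms. The fork lies in which alkene carbon meets which end of the dipole. If the substituted carbon C5 goes to oxygen, the reaction runs as `c1ccc([N+:6](=[CH2:4])[O-:8])cc1.CO[CH:5]=[CH2:3]>>CO[C@H:5]1[O:8][N:6](c2ccccc2)[CH2:4][CH2:3]1`: C4-C3 and O8-C5 form, and the methoxy group stands on the ring carbon joined to the ring oxygen. If C5 goes to carbon, the reaction runs as `c1ccc([N+:6](=[CH2:4])[O-:8])cc1.CO[CH:5]=[CH2:3]>>CO[C@@H:5]1[CH2:4][N:6](c2ccccc2)[O:8][CH2:3]1`: C4-C5 and O8-C3 form, and the methoxy group stands on the ring carbon between the two ring methylene groups. On all four paths C4-N6 and C3-C5 each drop to a single bond. Each choice of partners comes in two forms, exo and endo, which make the same bonds and differ by name. The four are thus the exo substituted carbon at oxygen path, the endo substituted carbon at oxygen path, the exo substituted carbon at carbon path and the endo substituted carbon at carbon path. What do their transition states look like, how high is each barrier, and what goes with the lower barrier?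

For the transition states, the charges are IAO charges and the bond orders are of Wiberg's kind, in the IAO basis, at B3LYP-D3(BJ)/def2-SVP. Starting with C5 at oxygen, the optimised structure shows lengths of 2.18 Å for C4-C3 and 2.35 Å for O8-C5 at the transition state of the exo substituted carbon at oxygen path, and the transition state of the exo substituted carbon at oxygen path is early. Its endo partner shows lengths of 2.14 Å for C4-C3 and 2.37 Å for O8-C5 at the transition state of the endo substituted carbon at oxygen path. There, at the transition state of the endo substituted carbon at oxygen path, C4-C3 is further along than O8-C5, and the transition state of the endo substituted carbon at oxygen path is early. Turning to C5 at carbon, the optimised structure has lengths of 2.13 Å for C4-C5 and 2.11 Å for O8-C3 at the transition state of the exo substituted carbon at carbon path, and the transition state of the exo substituted carbon at carbon path is central. Its endo partner has lengths of 2.09 Å for C4-C5 and 2.16 Å for O8-C3 at the transition state of the endo substituted carbon at carbon path, and the transition state of the endo substituted carbon at carbon path is central.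

With the geometries in place, the energies can enter. Unless the sentence names something else, read every energy as electronic energy at ωB97M-V/def2-TZVP on geometries from B3LYP-D3(BJ)/def2-SVP in the gas phase and every barrier as measured from the separated molecules. In the calculation, in rising order of the barrier in electronic energy above the separated molecules at ωB97M-V/def2-TZVP//B3LYP-D3(BJ)/def2-SVP in the gas phase: the exo substituted carbon at oxygen path, 7.4 kcal/mol; the endo substituted carbon at oxygen path, 8.7 kcal/mol; the exo substituted carbon at carbon path, 15.9 kcal/mol, and the endo substituted carbon at carbon path, 16.1 kcal/mol, about the same. Between the two paths that share C4-C3 and O8-C5, the barrier in electronic energy above the separated molecules at ωB97M-V/def2-TZVP//B3LYP-D3(BJ)/def2-SVP in the gas phase of the exo substituted carbon at oxygen path lies 1.3 kcal/mol below that of the endo substituted carbon at oxygen path. For that pair, the exo substituted carbon at oxygen path is favoured over the endo substituted carbon at oxygen path, of the paths computed. Across the fork, the barrier in electronic energy above the separated molecules at ωB97M-V/def2-TZVP//B3LYP-D3(BJ)/def2-SVP in the gas phase of the exo substituted carbon at oxygen path lies 8.5 kcal/mol below that of the exo substituted carbon at carbon path. The series as a whole covers a range of 8.7 kcal/mol between the lowest and the highest value of the barrier in electronic energy above the separated molecules at ωB97M-V/def2-TZVP//B3LYP-D3(BJ)/def2-SVP in the gas phase in the series.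

What differs between the transition states on the two sides of the fork? The alkene carbons of the exo path with C5 at oxygen carry a charge of -0.35 e on C3 at the transition state of the exo substituted carbon at oxygen path and a charge of 0.12 e on C5. Their counterparts on the exo path with C5 at carbon carry a charge of 0.04 e on C5 at the transition state of the exo substituted carbon at carbon path and a charge of -0.27 e on C3. The oxygen of the dipole comes next: in rising order of the charge on O8 at the transition state: the endo substituted carbon at oxygen path, -0.52 e, and the exo substituted carbon at oxygen path, -0.52 e, about the same; the endo substituted carbon at carbon path, -0.44 e, and the exo substituted carbon at carbon path, -0.43 e, about the same. Does the charge on O8 go along with the barrier here?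

Among the four paths, in every pair that differs in both, the lower barrier in electronic energy above the separated molecules at ωB97M-V/def2-TZVP//B3LYP-D3(BJ)/def2-SVP in the gas phase goes with the more negative charge on O8 at the transition state; in one further pair the barrier differs though that charge does not.

The products come next: in rising order of the reaction energy in electronic energy between the separate, relaxed molecules of the two sides at ωB97M-V/def2-TZVP//B3LYP-D3(BJ)/def2-SVP in the gas phase: the endo substituted carbon at oxygen path, -43.4 kcal/mol, and the exo substituted carbon at oxygen path, -43.4 kcal/mol, about the same; the endo substituted carbon at carbon path, -34.1 kcal/mol, and the exo substituted carbon at carbon path, -34.1 kcal/mol, about the same. Does the reaction energy go along with the barrier here?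

Among the four paths, in every pair that differs in both, the lower barrier in electronic energy above the separated molecules at ωB97M-V/def2-TZVP//B3LYP-D3(BJ)/def2-SVP in the gas phase goes with the lower reaction energy between the separate, relaxed molecules of the two sides; in one further pair the barrier differs though the reaction energy does not.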